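Exam question: trace the step `COC[S@:8](=O)[O:6][CH2:2][CH:3]=[CH2:9]>>COC[S@@:8](=O)([CH2:9][CH:3]=[CH2:2])=[O:6]` along its path from the reactant end to the product end.

Answer: the structures come first. On the left, S8 carries three groups: a methoxymethyl group, a doubly bonded oxygen and O6. O6 is a single-bonded link, and it joins S8 to the allyl chain at C2, a methylene carbon. C2 is bonded to C3, which bears one hydrogen, and C3 is doubly bonded to the methylene end C9. On the right, the methoxymethyl group and the doubly bonded oxygen still stand on S8, but the chain is now attached to S8 through C9, directly and with no oxygen between them. The chain keeps its sequence of C2, C3 and C9, so its two ends have changed roles: C2 was the attached end on the left and is the free methylene end on the right. O6 now stands on S8 alone.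

As drawn, from left to right, this step is a [2,3] rearrangement of an allyl sulfinate to an allyl sulfone.

One bond forms, C9-S8, and one breaks, C2-O6. In the same step C3-C2 rises to a double bond, C9-C3 drops to a single bond, and O6-S8 rises to a double bond. S8, O6, C2, C3 and C9 are the reacting atoms, and at the transition state they form a ring of five atoms.

Two conventions apply to the path. Unless something else is named, an energy here is an electronic energy at B3LYP-D3(BJ)/def2-SVP in the gas phase, and a barrier is counted from the minimum at the reactant end of the path. Also, by bond order is meant the Wiberg bond order in the IAO basis.

The path runs in one stage. The two bonds to watch are C9-S8 and C2-O6. 25% into the stretch of the path in which the bonds change, the electronic energy at B3LYP-D3(BJ)/def2-SVP in the gas phase stands at 31.5 kcal/mol above the minimum at the reactant end of the path; C9-S8 is 2.61 Å long (bond order 0.14), C2-O6 is 1.89 Å long (0.55).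

Where does the transition state lie? The transition state comes at 37% of the stretch of the path in which the bonds change. The climb to it comes out as a barrier of 33.4 kcal/mol in electronic energy above the minimum at the reactant end of the path at B3LYP-D3(BJ)/def2-SVP in the gas phase. Beside it stands a barrier of 34.7 kcal/mol in electronic energy above the minimum at the reactant end of the path at ωB97M-V/def2-TZVP//B3LYP-D3(BJ)/def2-SVP in the gas phase.

Which of C9-S8 and C2-O6 has come further at the transition state? At the transition state, C2-O6 is further along than C9-S8.

Now the same two bonds on the far side of the transition state. 74% into the stretch of the path in which the bonds change, the electronic energy at B3LYP-D3(BJ)/def2-SVP in the gas phase stands at 23.9 kcal/mol above the minimum at the reactant end of the path; C9-S8 is 2.21 Å long (bond order 0.50), C2-O6 is 2.49 Å long (0.08).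

The point at 74% of that stretch is not the path's end: its energy stands 22.4 kcal/mol above the minimum at the product end of the path. The step comes with a 1.5 kcal/mol reaction energy in electronic energy between the minima at the two ends of the path at B3LYP-D3(BJ)/def2-SVP in the gas phase.

Do the two bonds change together or one after the other? Along the path C9-S8 lags behind C2-O6. C2-O6 reaches half of its change at 29% of the stretch of the path in which the bonds change, and C9-S8 reaches half of its change at 57% of that stretch. The def2-SVP basis is too small for the bonds of oxidised sulfur. On the same geometries the more reliable ωB97M-V/def2-TZVP gives this step a reaction energy of -12.6 kcal/mol. In electronic energy the step is therefore downhill, not uphill.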